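`COC(OC)[C@H:3](C)[C:9](=O)[N:8]=[N+:6]=[N-:1]`

As drawn, C3 carries four groups: a hydrogen, a methyl group, a dimethoxymethyl group and the carbonyl carbon C9. The dimethoxymethyl group is an acetal carbon with two methoxy groups and a hydrogen, and it is joined directly to C3. C3 is a stereocentre, and the drawing specifies its configuration. C9 holds a doubly bonded oxygen and is joined on its other side to N8, the inner nitrogen of an azide chain. That chain runs from N8 through N6 to N1, with double bonds along it, a formal positive charge on N6 and a formal negative charge on N1. The complete reactant is `COC(OC)[C@H](C)C(=O)N=[N+]=[N-]`, and with the reacting atoms labelled it reads `COC(OC)[C@H:3](C)[C:9](=O)[N:8]=[N+:6]=[N-:1]`. The whole change is written as `COC(OC)[C@H:3](C)[C:9](=O)[N:8]=[N+:6]=[N-:1]>>COC(OC)[C@H:3](C)[N:8]=[C:9]=O.[N:6]#[N:1]`.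

The C3-N8 bond forms while the C3-C9 bond breaks, which moves the substituted carbon C3 from C9 to N8. The N8-N6 bond breaks as well, and N6 and N1 leave as dinitrogen, `N#N`, a neutral molecule in which these two atoms share a triple bond. The C9-N8 bond rises to a double bond. C9 thus ends up with two double bonds, one to N8 and one to its oxygen. The organic product is the isocyanate `COC(OC)[C@H](C)N=C=O`, labelled `COC(OC)[C@H:3](C)[N:8]=[C:9]=O`. In this product, C3 still bears its hydrogen, its methyl group and its dimethoxymethyl group, and N8 stands in the position that C9 held, with the same drawn configuration. The methyl group and the dimethoxymethyl group pass into the isocyanate unchanged, and both products are drawn without formal charges.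

As drawn, this reaction is a Curtius rearrangement; a card of that class is counted over 34 such reactions that we have computed ourselves, each with a path that joins its two ends; all of them start from an acyl azide in which a secondary carbon shifts (Curtius). At ωB97M-V/def2-TZVP//B3LYP-D3(BJ)/def2-SVP in the gas phase, all energies are electronic; a barrier counts from the minimum at the reactant end of the path. The card's median barrier is 26.5 kcal/mol, and eight of ten of its barriers lie between 25.7 kcal/mol and 29.6 kcal/mol. The card's test on itself: each member is left out in turn and given the median of the others; the mean absolute error is 1.1 kcal/mol, and 79% of the estimates lie within two kcal/mol. Made without this reaction, the estimate is 26.5 kcal/mol. The calculation gives a barrier of 26.8 kcal/mol. Among the card's barriers this one lies inside the span that holds eight of ten. At 0.3 kcal/mol too low, the estimate's miss is smaller than the card's mean error of 1.1 kcal/mol. At the saddle point, for C3-N8 eight of ten of the card's reactions have 2.19 Å to 2.26 Å, the card estimates 2.20 Å, and the calculation gives 2.19 Å; for C3-C9 eight of ten of the card's reactions have 1.60 Å to 1.64 Å, the card estimates 1.60 Å, and the calculation gives 1.60 Å; for N8-N6 eight of ten of the card's reactions have 1.75 Å to 1.81 Å, the card estimates 1.79 Å, and the calculation gives 1.81 Å. Judged by how far the bond changes have come, the transition state is early.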